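In `C/[N:6]=[N+:2](\C)[N-:1]C(=O)C(F)(F)F.C/[CH:4]=[CH:8]\C>>C[N:6]1[N:2](C)[N:1](C(=O)C(F)(F)F)[C@H:8](C)[C@@H:4]1C` the bonds to make are N6-C4 and N1-C8. Nothing has to be broken outright: N6-N2 drops to a single bond and C4-C8 drops to a single bond. On my scheme that is a chain of three nitrogens, `C/[N:6]=[N+:2](\C)[N-:1]C(=O)C(F)(F)F`, adding across the alkene `C/C=C\C`, and it ends as `C[C@@H]1[C@H](C)N(C)N(C)N1C(=O)C(F)(F)F`. The product is a ring of five atoms: three nitrogens and two carbons.

The pair differs in one spot. The partner in the second reaction is `C/[N:6]=[N+:2](\C)[N-:1]C(C)=O`, with the same chain of nitrogens, the same methyl groups on N2 and N6, and the same alkene across from it. The varied group sits on N1: trifluoroacetyl in one member, acetyl in the other. N1 is itself a reacting atom: it takes on the new bond to C8. The carbonyl carbon of the group is bonded straight to N1, and the three fluorines of the trifluoroacetyl group stand on the next carbon along.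

A chemist swapping one group for the other has three things to ask. How high is the barrier in each case? Does the bond at N1, right beside the swapped group, come along any differently from the bond at N6? And where does each reaction end up?

First the barrier. What follows is electronic energy at ωB97M-V/def2-TZVP on geometries from B3LYP-D3(BJ)/def2-SVP in the gas phase wherever nothing else is named, with each barrier counted from the separated molecules. From the acetyl member to the trifluoroacetyl member the barrier in electronic energy above the separated molecules at ωB97M-V/def2-TZVP//B3LYP-D3(BJ)/def2-SVP in the gas phase goes down by 1.2 kcal/mol, from 14.6 kcal/mol to 13.4 kcal/mol.

Now the transition states. Each member comes to an endo one. Bond orders are Wiberg bond orders in the IAO basis, at B3LYP-D3(BJ)/def2-SVP. Start with N1-C8, the new bond on the atom carrying the changed group, and hold it against N6-C4. Which of the two has come further with the acetyl group in place? N6-C4 and N1-C8 are about equally far along at the transition state of the acetyl member. And with the trifluoroacetyl group on N1? At the transition state of the trifluoroacetyl member, N6-C4 and N1-C8 are about equally far along. Where on the path does the saddle point sit? The transition state is early in both members. Setting the two members side by side, the two members are about the same in the mean share of their change in bond order that the two forming bonds have made, the share of its change in bond order that N6-C4 has made, the share of its change in bond order that N1-C8 has made and the synchronicity, all at the transition state.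

That leaves the far end of the path, the finished ring with N1-C8 and N6-C4 in place. The reaction energy in electronic energy between the separate, relaxed molecules of the two sides at ωB97M-V/def2-TZVP//B3LYP-D3(BJ)/def2-SVP in the gas phase for the acetyl member, -50.5 kcal/mol, is lower than that for the trifluoroacetyl member, -43.9 kcal/mol.

Back at the barriers, for the method behind the geometries, the barrier in electronic energy above the separated molecules at B3LYP-D3(BJ)/def2-SVP in the gas phase for the acetyl member, 8.2 kcal/mol, is higher than that for the trifluoroacetyl member, 5.8 kcal/mol.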